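`COC(=O)[C:4]1=[C:3](C(F)(F)F)[N:7](C)[C:9](=[O:6])[C:10]1=O>>COC(=O)[C:4](/[C:3](C(F)(F)F)=[N:7]/C)=[C:10]=O.[C-:9]#[O+:6]`

`COC(=O)[C:4]1=[C:3](c2cccc(C#N)c2)[N:7](C)[C:9](=[O:6])[C:10]1=[O:5]>>COC(=O)[C:4](/[C:3](c1cccc(C#N)c1)=[N:7]/C)=[C:10]=[O:5].[C-:9]#[O+:6]`

Read from left to right, both reactions drawn here are of one class: each is a loss of carbon monoxide from a pyrrole-2,3-dione to an imidoylketene.

Same in the trifluoromethyl member and the 3-cyanophenyl member: the core, and everything that happens to it. The reactant is a five-membered ring. Going round it: N7, C9, C10, C4, C3, and back to N7. C9 and C10 are both carbonyl carbons, with O6 on C9. C4 carries a methyl ester group, N7 carries a methyl group, and a double bond joins C3 to C4.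

Two bonds break, N7-C9 and C9-C10, and no bond forms. Both broken bonds end at C9, so C9 leaves the ring with O6 as carbon monoxide. In the open chain left behind, N7-C3 rises to a double bond, C4-C3 drops to a single bond and C10-C4 rises to a double bond; in the carbon monoxide, C9-O6 rises to a triple bond. C4, C10 and the oxygen on C10 make up the ketene unit; C3 and N7 make up the imine unit, with the methyl group still on N7.

The one change is the group on C3: a trifluoromethyl group in the trifluoromethyl member, a 3-cyanophenyl group in the 3-cyanophenyl member. It stays on C3 throughout. That puts it next to N7, the atom that loses its bond to C9.

Each reaction gives two products: its open-chain imidoylketene, still carrying the group on C3, and carbon monoxide.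

Either member's barrier starts from the reactant at its lowest located minimum; the barriers are told at B3LYP-D3(BJ)/def2-SVP, in the gas phase, all of them; at 1.0 kcal/mol or less a gap counts as too close to call; both kinds of energy are asked on one set of geometries, optimised at B3LYP-D3(BJ)/def2-SVP, with the harmonic frequencies from there; 298.15 K and 1 atm, ideal gas, are the conditions of the free energies.

The barriers in electronic energy are 43.3 kcal/mol for the trifluoromethyl member and 44.9 kcal/mol for the 3-cyanophenyl member; the gap is 1.6 kcal/mol, and the lower barrier is the trifluoromethyl member's.

For the trifluoromethyl member the barrier in free energy is 39.3 kcal/mol, for the 3-cyanophenyl member it is 40.6 kcal/mol: the two lie 1.3 kcal/mol apart, and the trifluoromethyl member has the lower barrier.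

With the change of the kind of energy the trifluoromethyl member's barrier moves by -4.0 kcal/mol and the 3-cyanophenyl member's by -4.3 kcal/mol; the gap, the 3-cyanophenyl member's barrier less the trifluoromethyl member's, goes from +1.6 kcal/mol to +1.3 kcal/mol: a move of 0.3 kcal/mol.

Over 202 counted pairs, made of 139 reactions of this class, barriers move by 4.6 kcal/mol in the median, gaps by 0.3 kcal/mol, each taken without its sign; in eight of ten pairs the gap moves by 0.8 kcal/mol at most; 139 of the pairs have a gap that is called in electronic energy: in free energy the order is kept in 133 of these, turned round in none and too close to call in 6; this pair is one of those counted.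

Turning to a further pair of the class, what the gap is in electronic energy serves as the estimate in free energy, and 0.8 kcal/mol is what eight of ten keep within; against a gap's 0.3 kcal/mol, a barrier's own median move is 4.6 kcal/mol: twice as much or more; what is counted is how the change of the kind of energy carries through a pair, not the error of the harmonic treatment.

This pair's own move of the gap, 0.3 kcal/mol, lies within the 0.8 kcal/mol of eight in ten; the trifluoromethyl member has the lower barrier in electronic energy and in free energy alike: the order holds.

How often such an estimate holds was counted on some computed cases of the class; for further cases it may hold less often.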